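`Clc1ccccc1[S@:7]([S:8][CH3:2])=[O:3]`

The ring in which the bonds change has five atoms, H2, C2, S8, S7 and O3, in this step: `Clc1ccccc1[S@:7]([S:8][CH3:2])=[O:3]>>[CH2:2]=[S:8].Clc1ccccc1[S:7][OH:3]`. The step drawn here, read from left to right, is a syn elimination of a thiosulfinate over five centres, giving a thiocarbonyl compound and a sulfenic acid.

What is the molecule on the left? It is a single thiosulfinate, `[CH3:2][S:8][S@:7](=[O:3])c1ccccc1Cl`, with two sulfur atoms joined to each other. S7 bears O3 by a double bond. S8 bears a methyl group, whose carbon is C2 and one of whose hydrogens is H2.

What stands on the right? There are two separate molecules. One is thioformaldehyde, `[CH2:2]=[S:8]`, the smallest thiocarbonyl compound, built on C2 and S8. The other is the sulfenic acid `[OH:3][S:7]c1ccccc1Cl`, in which O3 carries the former H2 and stands on S7 by a single bond.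

Which bonds are new, and which are gone? H2-O3 forms. H2-C2 breaks, and S8-S7 breaks as well, which is what parts the two molecules. C2-S8 rises to a double bond. S7-O3 drops to a single bond.

What else sits at the reacting atoms? S7 is a stereocentre on the left and carries a chlorophenyl group, with the chlorine ortho to the ring carbon bonded to S7. On the right, S7 is a stereocentre no longer. Two further hydrogens sit on C2.

Everything here is at B3LYP-D3(BJ)/def2-SVP in the gas phase, the geometries and harmonic frequencies too; in this class one molecule becomes two; the two reaction energies told here are taken between the separate, relaxed molecules of the two sides, as the product side's energy less the reactant side's; 298.15 K, every species an ideal gas at 1 atm. This step's reaction energy is 19.9 kcal/mol in electronic energy and 6.3 kcal/mol in free energy: a correction of -13.6 kcal/mol. One molecule ends as two, so vibration has turned into free motion: the entropy term alone comes to -11.6 kcal/mol; the rest of the correction, -2.0 kcal/mol, is zero-point energy and thermal enthalpy.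

Class aside, over 8,144 computed steps in which one molecule becomes two, none larger than 24 non-hydrogen atoms, the correction has a median of -15.1 kcal/mol, and four in five lie between -17.1 kcal/mol and -13.3 kcal/mol; without a class to go by, the estimate is the electronic reaction energy less 15.1 kcal/mol, give or take 2.0 kcal/mol. That margin comes from the steps counted, most of which lose a small molecule, and does not hold for every class: many steps that split a molecule take off about 18 kcal/mol. In this one class 83 steps are counted: median correction -14.2 kcal/mol, four fifths of them between -15.4 kcal/mol and -13.5 kcal/mol; this step's own correction lies inside that range. On a further step of the class the estimate of the reaction energy in free energy is its electronic reaction energy less 14.2 kcal/mol, give or take 1.2 kcal/mol, that range's farthest reach from its median; such a margin covers the correction alone and says nothing of how accurate either reaction energy is.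

This step by the coarser rule: 4.8 kcal/mol, against 6.3 kcal/mol from the calculation, a gap of 1.5 kcal/mol, inside that rule's margin of 2.0 kcal/mol. Worked with the class's median, 19.9 kcal/mol less 14.2 kcal/mol comes to 5.7 kcal/mol, 0.6 kcal/mol from the computed 6.3 kcal/mol, inside the class's margin of 1.2 kcal/mol; of the two the class's rule lands nearer.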